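`CO/[CH:4]=[CH:9]/C.FC(F)(F)[C:8](=[O:10])[O:3][OH:5]>>CO[C@H:4]1[C@H:9](C)[O:5]1.FC(F)(F)[C:8]([OH:10])=[O:3]`

`CS(=O)(=O)/[CH:4]=[CH:9]/C.FC(F)(F)[C:8](=[O:10])[O:3][OH:5]>>CS(=O)(=O)[C@H:4]1[C@H:9](C)[O:5]1.FC(F)(F)[C:8]([OH:10])=[O:3]`

One class holds both reactions shown: taken from left to right as drawn, either one is an epoxidation of an alkene by a peracid (the Prilezhaev reaction).

Both the methoxy member and the methylsulfonyl member have the same peracid on the left-hand side: C8 bears a trifluoromethyl group, the carbonyl oxygen O10 and O3, and O3 is joined to O5, which carries H5. Its partner there is an alkene with a double bond between C4 and C9, and C9 carries a methyl group. The right-hand side of each reaction holds an epoxide, whose three-membered ring consists of C4, C9 and O5, and a carboxylic acid. Three bonds are new on the right-hand side: C9-O5, C4-O5 and H5-O10. Two bonds of the left-hand side are gone: O5-H5 and O5-O3. In addition, C9-C4 drops to a single bond, C8-O10 drops to a single bond, and O3-C8 rises to a double bond. The one group changed from one member to the other is the group on C4: a methoxy group, bonded through its oxygen atom, in the methoxy member, and a methylsulfonyl group, bonded through its sulfur atom, in the methylsulfonyl member. On the left-hand side this group sits directly on C4, one of the two alkene carbons whose bonds change. On the right-hand side it sits on the ring atom C4, which is bonded to O5 and C9.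

Either member's reaction energy is a difference between the separate, relaxed molecules of the two sides: right-hand side less left-hand side; the four reaction energies are electronic energies, computed for the gas phase; lower means more negative or less positive, and a lower member is named only where the two differ by more than 1.0 kcal/mol; the same structures, those optimised at B3LYP-D3(BJ)/def2-SVP, are used at both levels.

At B3LYP-D3(BJ)/def2-SVP the reaction energy of the methoxy member is -54.0 kcal/mol and that of the methylsulfonyl member -51.6 kcal/mol; the two differ by 2.4 kcal/mol, with the methoxy member the lower.

At ωB97M-V/def2-TZVP, -56.5 kcal/mol is computed as the reaction energy of the methoxy member, -52.5 kcal/mol as that of the methylsulfonyl member: the methoxy member is lower in reaction energy by 4.0 kcal/mol.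

Subtracting the methoxy member's reaction energy from the methylsulfonyl member's gives the energy of a formal exchange: the methylsulfonyl member's reaction forwards, the methoxy member's backwards.

The step from B3LYP-D3(BJ)/def2-SVP to ωB97M-V/def2-TZVP changes the reaction energy of the methoxy member by -2.5 kcal/mol and that of the methylsulfonyl member by -0.9 kcal/mol: the difference goes from +2.4 kcal/mol to +4.0 kcal/mol, a change of 1.6 kcal/mol.

Within the class (756 counted pairs from 492 reactions), by size, reaction energies shift by 1.8 kcal/mol in the median and differences change by 0.2 kcal/mol; eight in ten differences change by no more than 0.5 kcal/mol; ranking is possible at B3LYP-D3(BJ)/def2-SVP for 418 pairs: at ωB97M-V/def2-TZVP the ranking comes out the same in 390, opposite in none, too close to call in 28; the pairs counted for the class include this pair.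

Looking ahead to the next pair of this class, carry the difference at B3LYP-D3(BJ)/def2-SVP over unchanged; eight times out of ten the difference at ωB97M-V/def2-TZVP lies within 0.5 kcal/mol of that; in 390 of the 418 ranked pairs the lower member stays the same; a difference changes by 0.2 kcal/mol in the median, a reaction energy on its own shifts by 1.8 kcal/mol: at least twice as much; the counts compare one setting with the other and give no verdict on either level.

The rule, applied to this pair, misses by 1.6 kcal/mol, outside the 0.5 kcal/mol allowed; the methoxy member stays the lower member, at B3LYP-D3(BJ)/def2-SVP and at ωB97M-V/def2-TZVP.

How often such an estimate holds was counted on some computed cases of the class; for further cases it may hold less often.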